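Which bonds have to be made, and which broken, between the labelled atoms of `C[C:6]1=[CH:2]C[CH:8]=[CH:4]1.N#C[C:1]#[CH:5]>>C[C:6]1=[CH:4][C@@H:8]2C[C@H:2]1[C:1](C#N)=[CH:5]2`?

The step drawn here, read from left to right, is a Diels-Alder reaction with an alkyne as the dienophile.

Two bonds form: C2-C1 and C8-C5. No bond breaks outright, and the remaining changes are changes of bond order.

What does the diene look like? `C[C:6]1=[CH:2]C[CH:8]=[CH:4]1` is a methylcyclopentadiene, a five-membered carbon ring made of C6, C2, C8, C4 and one unlabelled methylene carbon that links C2 to C8. C2-C6 and C4-C8 are its double bonds, and the single bond C6-C4 joins them. The diene therefore runs C2, C6, C4, C8, with C2 and C8 at its ends. C6 carries the methyl group, and C2, C4 and C8 carry one hydrogen each.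

What does the alkyne carry? `[CH:5]#[C:1]C#N` is cyanoacetylene, with a triple bond C1-C5. C1 carries the cyano group and C5 carries one hydrogen.

Which end meets which? C2, the diene end next to the methyl-bearing carbon, bonds to C1, the carbon with the cyano group. C8 bonds to C5, the carbon with the hydrogen.

What becomes of the bonds in between? C2-C6 drops to a single bond, and C4-C8 drops to a single bond. C6-C4 rises to a double bond. C1-C5, triple as drawn, is a double bond in the product.

What is new in `C[C:6]1=[CH:4][C@H:8]2[CH:5]=[C:1](C#N)[C@@H:2]1C2`? A six-membered ring of C2, C6, C4, C8, C5 and C1 now stands, bridged across C2 and C8 by the methylene carbon. C2 and C8 are bridgehead stereocentres, each with one hydrogen. The two double bonds of the ring bear the methyl group at C6 and the cyano group at C1.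

Counted from the separated molecules; in this class two molecules meet at the saddle point; all at B3LYP-D3(BJ)/def2-SVP in the gas phase, the geometries and harmonic frequencies too.

Vibrations keep half a quantum each even at absolute zero: the zero-point energy; its change on the way to the saddle point goes into the barrier.

In electronic energy 10.1 kcal/mol, with zero-point energy 11.3 kcal/mol: this reaction's correction comes to +1.2 kcal/mol.

78 reactions counted for the class: a median correction of +1.0 kcal/mol, four in five between +0.6 kcal/mol and +1.2 kcal/mol.

Adding 1.0 kcal/mol to the electronic barrier of each of these reactions gave the one with zero-point energy to within 0.4 kcal/mol in at least four cases in five: the margin to keep.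

10.1 kcal/mol plus 1.0 kcal/mol makes 11.1 kcal/mol; computed: 11.3 kcal/mol; the gap, 0.2 kcal/mol, lies inside the margin.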